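`C[S:5]C.CC(C)[CH2:6][Br:1]`

S5 carries two methyl groups. C6 is a methylene carbon that bears Br1, and next to it sits a carbon with two methyl groups. The step as drawn: `C[S:5]C.CC(C)[CH2:6][Br:1]>>CC(C)[CH2:6][S+:5](C)C.[Br-:1]`. As drawn, from left to right, this step is a bimolecular alkylation of a sulfide by an alkyl halide to a sulfonium salt. S5-C6 forms and C6-Br1 breaks, so S5 ends up with a formal positive charge and Br1 ends as bromide.

The forecaster pictured S5 attacking C6 from the side opposite Br1. It reasoned that both partial bonds would exist at a single transition state, so the path would run in one stage with no intermediate. The forecaster thought the branching next to C6 would raise the barrier somewhat. It judged bromide a good leaving group and sulfur a soft nucleophile well matched to the carbon-bromine bond. The forecaster reasoned that a neutral sulfide attacking a neutral bromide would create charge, and it expected the medium to stabilise that charge only in part. The forecaster inferred its figure for the barrier from these points. The forecaster argued that the forming bond would need to be well developed to offset the loss of bromide, so the two bond changes should run together with neither one leading. It expected the transition state to sit near the middle of the path.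

For the path, energies are given in electronic energy at B3LYP-D3(BJ)/ma-def2-SVP (with p functions on hydrogen) in a conductor-like polarizable continuum model of acetonitrile, unless something else is named, and a barrier is counted from the complex of the two partners; the geometries were optimised in that medium too. On the bonds, charges are IAO charges and bond orders are Wiberg bond orders in the IAO basis.

Start with C6 and its two partners, S5 and Br1: 3% into the stretch of the path in which the bonds change, the electronic energy at B3LYP-D3(BJ)/ma-def2-SVP (with p functions on hydrogen) in a conductor-like polarizable continuum model of acetonitrile stands at 8.9 kcal/mol above the complex of the two partners; S5-C6 is 3.02 Å long (bond order 0.05), C6-Br1 is 2.13 Å long (0.87).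

Where does the transition state lie? The transition state comes at 44% of the stretch of the path in which the bonds change. The climb comes out as a 21.5 kcal/mol barrier in electronic energy above the complex of the two partners at ωB97M-V/def2-TZVP//B3LYP-D3(BJ)/ma-def2-SVP (with p functions on hydrogen) in a conductor-like polarizable continuum model of acetonitrile. Right beside it stands a 15.6 kcal/mol barrier in electronic energy above the complex of the two partners at B3LYP-D3(BJ)/ma-def2-SVP (with p functions on hydrogen) in a conductor-like polarizable continuum model of acetonitrile. On the height, the blind forecast of 24.0 kcal/mol for the barrier in electronic energy above the complex of the two partners at B3LYP-D3(BJ)/ma-def2-SVP (with p functions on hydrogen) in a conductor-like polarizable continuum model of acetonitrile came out 8.4 kcal/mol too high. The blind forecast that the transition state would be central holds: judged by how far the bond changes have come at the transition state, 41% on average (under 40% early, over 60% late), the transition state is central; the per cent of the stretch says where it lies on the way, which is another measure. The blind forecast that the two bonds would change together along the path has the numbers leaning against it: the bond orders put the breaking of C6-Br1 ahead of the forming of S5-C6, though the lead is not large enough on every measure for a firm call. As for shape, the forecast that the path would run in one stage holds: the path has a single stage.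

Then S5 and Br1 again: 77% into the stretch of the path in which the bonds change, the electronic energy at B3LYP-D3(BJ)/ma-def2-SVP (with p functions on hydrogen) in a conductor-like polarizable continuum model of acetonitrile stands at 7.9 kcal/mol above the complex of the two partners; S5-C6 is 2.23 Å long (bond order 0.71), C6-Br1 is 2.85 Å long (0.12).

At 77% of that stretch the path is not yet at its end: the energy there lies 18.0 kcal/mol above the minimum at the product end of the path. The calculation gives a reaction energy in electronic energy between the minima at the two ends of the path at B3LYP-D3(BJ)/ma-def2-SVP (with p functions on hydrogen) in a conductor-like polarizable continuum model of acetonitrile that comes to -10.1 kcal/mol.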